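Question: what changes in the step `C/[C:2](C[CH2:5][CH:7]=O)=[N:9]/N>>C[C:2]1([N:9](N)[CH:7]=O)C[CH2:5]1`, and what does its barrier come to?

At the saddle point the reacting atoms C2, C5, C7 and N9 form a ring of four atoms. The bonds that change in this step: a carbon-carbon bond forms, a carbon-nitrogen bond forms, a carbon-carbon bond breaks and a carbon-nitrogen double bond becomes a single bond; the members of its class, steps that start from one molecule, drawn from a public data set and recomputed here, share this pattern. Membership goes by the changing bonds and by which of them share an atom, not by what else the molecule bears; the largest member has 10 non-hydrogen atoms.

The reactant is an open chain of five carbon atoms, with an aldehyde carbon, C7, at one end and a methyl group at the other. C2 bears that methyl group and is double-bonded to N9, and N9 bears an amino group, which makes the molecule a hydrazone. An unlabelled methylene group links C2 to C5, itself a methylene group, and C5 is bonded to C7, which bears one hydrogen and a doubly bonded oxygen. C5-C2 forms and C5-C7 breaks. C7-N9 forms, and C2-N9 drops to a single bond. The product `C[C:2]1([N:9](N)[CH:7]=O)C[CH2:5]1` holds a new three-membered carbon ring of C2, C5 and the unlabelled methylene group. Outside that ring C2 carries the methyl group and N9, and N9 carries the amino group and C7, now a formyl group.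

In this class one molecule passes through the saddle point; level, geometries and harmonic frequencies: B3LYP-D3(BJ)/def2-SVP, gas phase; both barriers count from the minimum at the reactant end of the path. Vibrations keep half a quantum each even at absolute zero: the zero-point energy; its change on the way to the saddle point goes into the barrier. With zero-point energy the barrier of this step reads 71.8 kcal/mol, in electronic energy 73.3 kcal/mol: they differ by the correction, -1.5 kcal/mol. The class is counted over 99 steps: their median correction is -2.4 kcal/mol, and four in five of them fall between -3.3 kcal/mol and -1.5 kcal/mol; the step told here lies at the upper end of that range. For a further step of the class: its electronic barrier less 2.4 kcal/mol, margin 0.9 kcal/mol: enough in at least four of five counted steps. Applied here the rule yields 70.9 kcal/mol, the calculation 71.8 kcal/mol; that leaves 0.9 kcal/mol, which is inside the margin.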